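I start from the drawing: `CCC(=O)[CH2:3][C@@H:9](CC)[O:8][C:1](SC)=[S:2]>>CCC(=O)/[CH:3]=[CH:9]/CC.CS[C:1](=[O:8])[SH:2]`. The forecaster thought of a thermal step through a cyclic transition state. As drawn, from left to right, this step is a Chugaev elimination. I fix the atoms next. H3 sits on C3, and C3 is bonded to the ketone carbon. C9 carries an ethyl group and O8. O8 is bonded to C1. C1 is double-bonded to S2 and also carries a methylthio group. I read the changes off the two sides. H3-S2 forms. H3-C3 breaks. C9-O8 breaks. C3-C9 rises to a double bond. O8-C1 rises to a double bond. C1-S2 drops to a single bond. That is the whole inventory, and I commit to it.

Now the forecaster's road to a barrier. The forecaster reasoned that the ketone on C3 would acidify H3. It expected negative character on C3 to be stabilised as the hydrogen left. The forecaster argued that the forming double bond would already feel conjugation with the carbonyl in the s-cis path. That should bring the barrier slightly below that of a plain secondary analogue without the ketone. The forecaster judged S2 a weakly basic acceptor, and it expected the cyclic array with that acceptor to push back against the ketone's help. Next come the lengths. The forecaster pictured C9-O8 stretched well past its equilibrium value at the transition state. It pictured H3-C3 elongated as well, with the hydrogen on its way to S2. The forecaster concluded that both bonds would have come a comparable way, so the transition state should sit central on the path.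

I turn to the calculation. What follows is electronic energy with zero-point energy at M06-2X/def2-TZVP on geometries from B3LYP-D3(BJ)/def2-SVP in the gas phase, with each barrier counted from the reactant at its lowest located minimum, wherever nothing else is named. The reacting atoms form a ring of six atoms, and the saddle point has a single imaginary frequency of 676i cm-1. I want the height of the climb now. The calculation arrives at a barrier of 34.7 kcal/mol above the reactant at its lowest located minimum, in electronic energy with zero-point energy at M06-2X/def2-TZVP//B3LYP-D3(BJ)/def2-SVP in the gas phase. The blind forecast of 29.0 kcal/mol for the barrier in electronic energy with zero-point energy above the reactant at its lowest located minimum at M06-2X/def2-TZVP//B3LYP-D3(BJ)/def2-SVP in the gas phase proved 5.7 kcal/mol too low. For the step as a whole, I note a 7.4 kcal/mol reaction energy between the separate, relaxed molecules of the two sides, in electronic energy with zero-point energy at M06-2X/def2-TZVP//B3LYP-D3(BJ)/def2-SVP in the gas phase.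

Next I go bond by bond, and I begin with the hydrogen on carbon. I read H3-C3 at 1.10 Å at the reactant end of the path. Then comes H3-C3 at 1.29 Å at the transition state. The forecast of 1.40 Å for H3-C3 proved 0.11 Å too long. I take the other breaking bond the same way. The optimised structures give C9-O8 at 1.46 Å at the reactant end of the path. Then comes C9-O8 at 2.04 Å at the transition state. The forecast of 1.95 Å for C9-O8 proved 0.09 Å too short, which counts as a hit. The forming bond still needs a look, so I write down H3-S2 at 1.73 Å and H3-S2 at 1.35 Å at the product end of the path. The geometry of the ring also has an angle H3-C3-C9-O8 of 19° at the transition state.

Lengths alone leave me without a common scale. I need one for every bond. The bond orders are of Wiberg's kind, in the IAO basis and the charges are IAO charges, at B3LYP-D3(BJ)/def2-SVP. The three bonds that only change their order come next, and I list a C3-C9 bond order of 1.28 at the transition state, an O8-C1 bond order of 1.52 and a C1-S2 bond order of 1.26. One charge pair is worth checking, on the oxygen that leaves C9. I find O8 with a charge of -0.30 e at the reactant end of the path, then O8 with a charge of -0.42 e at the transition state. Now I ask how far each changing bond has come. H3-C3 stands at 45% of its change in bond order. For the carbon-oxygen bond, C9-O8 stands at 64% of its change in bond order. C9-O8 is further along than H3-C3 at the transition state. On the forming side, H3-S2 stands at 39% of its change in bond order at the transition state. On average the three forming and breaking bonds stand at 49% of their change in bond order. I check the course of the path as well. Along the path the bonds change in one stage. As to the look of the saddle point on that path, the blind forecast that the transition state would be central holds: the transition state is central.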